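`[Cl:8][C:6][Cl:4].O=C(C(F)(F)F)[C:2]#[C:7]c1ccccc1`

Look first at what is drawn. C2 carries the trifluoroacetyl group, C7 carries the phenyl group, and a triple bond joins the two. C6 bears just Cl4 and Cl8. The reaction as drawn is `[Cl:8][C:6][Cl:4].O=C(C(F)(F)F)[C:2]#[C:7]c1ccccc1>>O=C(C(F)(F)F)[C:2]1=[C:7](c2ccccc2)[C@:6]1([Cl:8])[Cl:4]`. As drawn, from left to right, this step is an addition of a singlet carbene to an alkyne (a cyclopropene forms). Two bonds form, C6-C2 and C6-C7, and C2-C7 drops to a double bond. The drawn product holds a ring of three carbon atoms, and both chlorines stay on their carbon.

Which end of the triple bond does C6 reach for? The forecaster reasoned that the carbene would act as an electrophile through its empty p orbital. It thought that the trifluoroacetyl group would draw electron density out of the pi bond and, mistakenly, that the phenyl group would leave C7 the richer end; C7, beta to the carbonyl group, is in fact the electron-poor end. On the forecaster's premise, an electrophilic carbene should lean toward C7, and C6-C7 should change before C6-C2. The forecaster pictured the carbene sliding in over the phenyl-bearing end and then closing onto the other end. How hard should that attack be? The forecaster judged that a reactive carbene would keep the barrier down while a deactivated alkyne would keep it up. The forecaster expected an early transition state with the forming bonds still long. It reasoned that both bonds would form through one transition state, so the path should run in one stage.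

Now to the calculation. Energies are given in electronic energy at B3LYP-D3(BJ)/def2-SVP in the gas phase, unless something else is named, and a barrier is counted from the complex of the two partners. By bond order is meant the Wiberg bond order in the IAO basis.

Where does the transition state lie? The transition state lies at 23% of the stretch of the path in which the bonds change. How high does that saddle point stand? The calculation gives a 6.3 kcal/mol barrier in electronic energy above the complex of the two partners at ωB97M-V/def2-TZVP//B3LYP-D3(BJ)/def2-SVP in the gas phase. The path's own profile carries a 3.6 kcal/mol barrier in electronic energy above the complex of the two partners at B3LYP-D3(BJ)/def2-SVP in the gas phase. The blind forecast of 8.0 kcal/mol for the barrier in electronic energy above the complex of the two partners at B3LYP-D3(BJ)/def2-SVP in the gas phase was 4.4 kcal/mol too high.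

How long are C6-C2 and C6-C7 just past the saddle point? 26% into the stretch of the path in which the bonds change, the electronic energy at B3LYP-D3(BJ)/def2-SVP in the gas phase stands at 3.5 kcal/mol above the complex of the two partners; C6-C2 is 2.60 Å long (bond order 0.18), C6-C7 is 2.22 Å long (0.26). For the place of the saddle point on the way, the blind forecast that the transition state would be early holds: the two forming bonds have made 18% of their change in bond order at the transition state, on average: by that measure (under 40% early, over 60% late) it is early; where it lies on the way, in per cent of the stretch, is another measure.

Where along the stretch does each of these two bonds do its work? C6-C7 reaches half of its change at 39% of the stretch of the path in which the bonds change; C6-C2 reaches half of its change at 61% of that stretch. And the sequence of the two? The blind forecast that C6-C7 would change before C6-C2 along the path holds: along the path C6-C7 changes before C6-C2.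

Does any intermediate interrupt the way from C6 and the triple bond to the ring? The forecast that the path would run in one stage holds: the path runs in one stage.

What do C6-C2 and C6-C7 look like at the last point to inspect? 97% into the stretch of the path in which the bonds change, the electronic energy at B3LYP-D3(BJ)/def2-SVP in the gas phase stands at 47.8 kcal/mol below the complex of the two partners; C6-C2 is 1.60 Å long (bond order 0.84), C6-C7 is 1.45 Å long (1.01). The point at 97% of that stretch is not the path's end: its energy stands 19.7 kcal/mol above the minimum at the product end of the path. The step comes out with a -67.5 kcal/mol reaction energy in electronic energy between the minima at the two ends of the path at B3LYP-D3(BJ)/def2-SVP in the gas phase.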